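`C[C:2](=[O:1])[C@H:9](C1OCCO1)[SiH:5](C)C>>C/[C:2]([O:1][SiH:5](C)C)=[CH:9]\C1OCCO1`

`C[C:2](=[O:1])[C@H:9](c1ccccn1)[SiH:5](C)C>>C/[C:2]([O:1][SiH:5](C)C)=[CH:9]\c1ccccn1`

The two reactions shown share their class: either one, taken from left to right as drawn, is a 1,3-shift of a silyl group from carbon to oxygen.

The same working parts stand in both reactions: a methyl ketone with its carbonyl made up of C2 and O1, and a dimethylsilyl group whose silicon is Si5. On the left-hand side of the 1,3-dioxolan-2-yl member and of the 2-pyridyl member alike, Si5 is bonded to C9, the carbon next to the carbonyl, and C9 also carries one hydrogen. The right-hand side of each is an enol silyl ether, with Si5 bonded to O1. The new bond is Si5-O1, and Si5-C9 is lost. C9-C2 rises to a double bond, and C2-O1 drops to a single bond.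

One group is changed. In the 1,3-dioxolan-2-yl member it is a saturated five-membered ring with two oxygens, attached through the carbon that lies between them. In the 2-pyridyl member it is a six-membered pyridine ring, attached through the carbon next to its nitrogen. On both sides of each reaction, that group sits directly on C9, an atom whose bonds change.

Lower means more negative or less positive, and a lower member is named only where the two differ by more than 1.0 kcal/mol; structures are not part of the comparison: reactants and products are those optimised at B3LYP-D3(BJ)/def2-SVP for both levels; what is compared throughout is the electronic reaction energy in the gas phase; one definition serves both members: right-hand side less left-hand side, taken between the reactant and the product, each at its lowest located minimum.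

The 1,3-dioxolan-2-yl member's reaction energy at B3LYP/def2-SVP amounts to -5.8 kcal/mol, the 2-pyridyl member's to -13.3 kcal/mol, so that the 2-pyridyl member lies 7.5 kcal/mol lower.

At B3LYP-D3(BJ)/def2-SVP, -3.8 kcal/mol is computed as the reaction energy of the 1,3-dioxolan-2-yl member, -9.7 kcal/mol as that of the 2-pyridyl member; the two differ by 5.9 kcal/mol, with the 2-pyridyl member the lower.

Subtracting the 1,3-dioxolan-2-yl member's reaction energy from the 2-pyridyl member's gives the energy of a formal exchange: the 2-pyridyl member's reaction forwards, the 1,3-dioxolan-2-yl member's backwards.

Putting B3LYP-D3(BJ)/def2-SVP in place of B3LYP/def2-SVP shifts the 1,3-dioxolan-2-yl member's reaction energy by +2.0 kcal/mol and the 2-pyridyl member's by +3.6 kcal/mol; the difference was -7.5 kcal/mol and becomes -5.9 kcal/mol: a change of 1.6 kcal/mol.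

For this class the count runs over 196 pairs, which draw on 185 reactions: signs aside, the median is 1.4 kcal/mol for a reaction energy's shift and 0.6 kcal/mol for a difference's change, and 1.4 kcal/mol bounds the change in eight pairs out of ten; a lower member can be named at B3LYP/def2-SVP in 156 pairs: at B3LYP-D3(BJ)/def2-SVP the same member is lower in 135, the other in none, and the call is too close in 21; this pair was itself counted.

For a pair of the class that was not counted, take the difference as it stands at B3LYP/def2-SVP and use that value at B3LYP-D3(BJ)/def2-SVP: eight pairs out of ten stay within 1.4 kcal/mol; the lower member stays the lower in 135 of 156 pairs that can be ranked; the 0.6 kcal/mol of a difference compares with 1.4 kcal/mol for a reaction energy on its own: at least double; the 1.4 kcal/mol reflects how the differences scatter, not how accurate either level is.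

The rule, applied to this pair, misses by 1.6 kcal/mol, outside the 1.4 kcal/mol allowed; the ranking is the same both times: the 2-pyridyl member lies lower at B3LYP/def2-SVP and at B3LYP-D3(BJ)/def2-SVP.

How often such an estimate holds was counted on some computed cases of the class; for further cases it may hold less often.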